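`Cl/[CH:4]=[CH:8]/[CH:7]=[CH2:3].O=C1C=CC(=O)[CH:2]=[C:5]1F`

Two carbon-carbon bonds have to be made in this step: C3-C5 forms and C4-C2 forms. No bond is broken outright. In the diene `Cl/[CH:4]=[CH:8]/[CH:7]=[CH2:3]`, C3-C7 drops to a single bond and C8-C4 drops to a single bond, while C7-C8 rises to a double bond. In the fluorinated quinone `O=C1C=CC(=O)[CH:2]=[C:5]1F`, C5-C2 drops to a single bond. C4 carries the chlorine and C5 carries the fluorine, so each new bond involves one halogen-bearing carbon. The product `O=C1C=CC(=O)[C@@]2(F)CC=C[C@H](Cl)[C@@H]12` holds a new carbocycle fused to the quinone-derived ring along the bond between the two carbons that were attacked. At the saddle point the reacting atoms form a ring of six atoms, and the arrangement located is the exo one.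

The saddle point and the minima on both sides of it were optimised at B3LYP-D3(BJ)/def2-SVP; each of the remaining levels enters as a single point on those structures. How high is the barrier at the geometry's own level, and how does the number differ once the energy is evaluated elsewhere? As a convention for this discussion, what follows is electronic energy at B3LYP-D3(BJ)/def2-SVP in the gas phase wherever nothing else is named, with each barrier counted from the separated molecules. For the approach of the two molecules the calculation gives a barrier of 12.4 kcal/mol in electronic energy above the separated molecules at B3LYP-D3(BJ)/def2-SVP in the gas phase. The product side is described by a reaction energy of -41.4 kcal/mol in electronic energy between the separate, relaxed molecules of the two sides at B3LYP-D3(BJ)/def2-SVP in the gas phase.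

The other level that keeps the same basis set is taken next, and it yields a barrier of 10.5 kcal/mol in electronic energy above the separated molecules at PBE0-D3(BJ)/def2-SVP//B3LYP-D3(BJ)/def2-SVP in the gas phase. Set against the starting value, in electronic energy in the gas phase, the change from B3LYP-D3(BJ)/def2-SVP to PBE0-D3(BJ)/def2-SVP//B3LYP-D3(BJ)/def2-SVP lowers the barrier, counted from the separated molecules, by 1.9 kcal/mol. The accompanying energy balance is a reaction energy of -50.7 kcal/mol in electronic energy between the separate, relaxed molecules of the two sides at PBE0-D3(BJ)/def2-SVP//B3LYP-D3(BJ)/def2-SVP in the gas phase.

Then come the two levels with basis sets of their own. One of them assigns to the same saddle point a barrier of 15.4 kcal/mol in electronic energy above the separated molecules at M06-2X/6-31G(d)//B3LYP-D3(BJ)/def2-SVP in the gas phase. For this pair of values, in electronic energy in the gas phase, the change from B3LYP-D3(BJ)/def2-SVP to M06-2X/6-31G(d)//B3LYP-D3(BJ)/def2-SVP raises the barrier, counted from the separated molecules, by 3.0 kcal/mol. Its value for the overall change is a reaction energy of -47.2 kcal/mol in electronic energy between the separate, relaxed molecules of the two sides at M06-2X/6-31G(d)//B3LYP-D3(BJ)/def2-SVP in the gas phase.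

What remains is the level with the diffuse and polarisation functions, which returns a barrier of 18.6 kcal/mol in electronic energy above the separated molecules at ωB97X-D/6-311+G(d,p)//B3LYP-D3(BJ)/def2-SVP in the gas phase. The product side is here given as a reaction energy of -44.7 kcal/mol in electronic energy between the separate, relaxed molecules of the two sides at ωB97X-D/6-311+G(d,p)//B3LYP-D3(BJ)/def2-SVP in the gas phase. As to the difference from the geometry's own level, in electronic energy in the gas phase, the change from B3LYP-D3(BJ)/def2-SVP to ωB97X-D/6-311+G(d,p)//B3LYP-D3(BJ)/def2-SVP raises the barrier, counted from the separated molecules, by 6.2 kcal/mol.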